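Question: what is the barrier of this step, and how does its value move with the kind of energy, the level of theory and the medium?

Five atoms make up the ring in which the bonds change, as the drawn reaction shows: `C/[N+:4]([O-:3])=[CH:9]/c1ccccc1F.N#C[C:5]#[C:8]C#N>>C[N:4]1[O:3][C:8](C#N)=[C:5](C#N)[C@H:9]1c1ccccc1F`. They are C9, N4 and O3 from one molecule and C5 and C8 from the other. C9 carries the fluorophenyl ring and N4 the methyl group, while C5 and C8 each carry a cyano group. C9-C5 and O3-C8 are the two new bonds. C9-N4 is drawn double on the left and drops to a single bond on the right. C5-C8 is drawn triple on the left and double on the right. The step drawn here, read from left to right, is a 1,3-dipolar cycloaddition of a nitrone to an alkyne.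

How high does the saddle point lie above the two molecules? And which energy is meant when that height is quoted?

One convention comes first: barriers are counted from the separated molecules; unless something else is named they are given in electronic energy, in the gas phase, at ωB97M-V/def2-TZVP//B3LYP-D3(BJ)/def2-SVP. In these terms the step has a barrier of 6.1 kcal/mol in electronic energy above the separated molecules at ωB97M-V/def2-TZVP//B3LYP-D3(BJ)/def2-SVP in the gas phase.

Zero-point energy is the vibrational energy that a molecule keeps even in its lowest vibrational state. With this term included, the step has a barrier of 6.7 kcal/mol in electronic energy with zero-point energy above the separated molecules at ωB97M-V/def2-TZVP//B3LYP-D3(BJ)/def2-SVP in the gas phase.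

Enthalpy is the next kind, and the step has a barrier of 6.3 kcal/mol in enthalpy above the separated molecules at ωB97M-V/def2-TZVP//B3LYP-D3(BJ)/def2-SVP in the gas phase.

Free energy enters with a barrier of 17.7 kcal/mol in free energy (harmonic, 1 atm) above the separated molecules at ωB97M-V/def2-TZVP//B3LYP-D3(BJ)/def2-SVP in the gas phase. The treatment of the low modes brings a barrier of 18.6 kcal/mol in free energy (low modes after Grimme, 1 atm) above the separated molecules at ωB97M-V/def2-TZVP//B3LYP-D3(BJ)/def2-SVP in the gas phase. A change of standard state brings a barrier of 15.8 kcal/mol in free energy (harmonic, 1 M) above the separated molecules at ωB97M-V/def2-TZVP//B3LYP-D3(BJ)/def2-SVP in the gas phase. The same change with the other treatment brings a barrier of 16.8 kcal/mol in free energy (low modes after Grimme, 1 M) above the separated molecules at ωB97M-V/def2-TZVP//B3LYP-D3(BJ)/def2-SVP in the gas phase.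

What happens when the geometries stay and the method changes? Across the methods, the barrier in electronic energy above the separated molecules in the gas phase, always with the saddle point and the minima on both sides as optimised at B3LYP-D3(BJ)/def2-SVP, comes to 4.1 kcal/mol at B3LYP-D3(BJ)/def2-SVP, 3.0 kcal/mol at B3LYP-D3(BJ)/6-31G(d), 8.4 kcal/mol at M06-2X/def2-TZVP, 8.2 kcal/mol at ωB97X-D/6-311+G(d,p) and 6.1 kcal/mol at ωB97M-V/def2-TZVP.

Two solvents remain. For the first, going from the gas phase to the SMD (solvation model based on density) continuum model of acetonitrile at B3LYP-D3(BJ)/def2-SVP, in electronic energy, lowers the barrier, counted from the separated molecules, by 1.4 kcal/mol. For the second, going from the gas phase to the SMD (solvation model based on density) continuum model of toluene at B3LYP-D3(BJ)/def2-SVP, in electronic energy, moves the barrier, counted from the separated molecules, by 0.3 kcal/mol, which counts as about the same.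

The path ends at the ring `CN1OC(C#N)=C(C#N)[C@H]1c1ccccc1F`. The step has a reaction energy of -32.2 kcal/mol in electronic energy between the minima at the two ends of the path at B3LYP-D3(BJ)/def2-SVP in the gas phase. It also has a reaction energy of -42.3 kcal/mol in electronic energy between the minima at the two ends of the path at ωB97M-V/def2-TZVP//B3LYP-D3(BJ)/def2-SVP in the gas phase.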